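The forecaster could see the two drawn molecules, the list of bonds that change, and the method to be used. It could see no energy, no distance and no bond order from the calculation itself.

What stands on the page is this: partner A is `[CH2:8]=[N+:4](C)[N-:2]C(C)=O`, which bears N2, N4 and C8, and partner B is `C[C:3]#[C:1]CO`, which bears C1 and C3. Partner A is drawn with a formal negative charge on N2, which also carries the acetyl group, and a formal positive charge on N4, which is double-bonded to the methylene carbon C8. Partner B is an internal alkyne with a methyl group on C3 and a hydroxymethyl group on C1. C8-C3 forms and N2-C1 forms, so a five-membered ring closes, giving `CC(=O)N1C(CO)=C(C)CN1C`.

The forecaster reasoned that the acetyl group spreads out the negative charge on N2 and should make partner A less reactive. It thought that the alkyne carries nothing to help the addition along, so the barrier was expected to be the ordinary one for an unactivated pair of this kind. The forecaster judged the carbon end of partner A to be the more reactive end. The carbon-carbon contact was therefore expected to be the tighter of the two at the transition state, with the nitrogen-carbon contact expected to be longer. Set against the final bond lengths, those distances would mean bond formation of a middling degree, and the forecaster concluded that the transition state would be central.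

Now to the optimised saddle point, beginning with geometry. It is a proper transition state with a single imaginary frequency of 399i cm-1. On the carbon side the structure shows a C8-C3 distance of 2.05 Å at the transition state, and the same contact ends as a C8-C3 distance of 1.51 Å at the product end of the path. The blind forecast of 2.20 Å for C8-C3 at the transition state came out 0.15 Å too long, which counts as a hit. On the nitrogen side there is an N2-C1 distance of 2.49 Å, on the way to an N2-C1 distance of 1.42 Å at the product end of the path. For this second contact, the blind forecast of 2.45 Å for N2-C1 at the transition state came out 0.04 Å too short, which counts as a hit.

Distances say how close the atoms are; how much bonding is there is a separate question. A word on terms: by bond order is meant the Wiberg bond order in the IAO basis, by charge the IAO charge, at B3LYP-D3(BJ)/def2-SVP. The computed structure has C8-C3 with a bond order of 0.41 at the transition state and N2-C1 with a bond order of 0.19. Counted as progress, C8-C3 stands at 41% of its change in bond order, and N2-C1 stands at 18% of its change in bond order. The calculation also finds that on average the two forming bonds stand at 29% of their change in bond order. As to where that puts the saddle point along the path, the blind forecast that the transition state would be central does not hold: the transition state is early.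

What is left is the height of the climb. The convention comes beforehand: unless something else is named, an energy here is an electronic energy at ωB97M-V/def2-TZVP on geometries from B3LYP-D3(BJ)/def2-SVP in the gas phase, and a barrier is counted from the separated molecules. It helps to split the cost into bending each molecule and what the bent molecules get back from each other. On the geometry method itself, the 16.3 kcal/mol of electronic energy to distort partner A, the 13.1 kcal/mol of electronic energy to distort partner B and the electronic interaction energy of -29.9 kcal/mol between them add up to the barrier of -0.5 kcal/mol in electronic energy above the separated molecules at B3LYP-D3(BJ)/def2-SVP in the gas phase. The overall step comes with a reaction energy of -67.1 kcal/mol in electronic energy between the separate, relaxed molecules of the two sides at ωB97M-V/def2-TZVP//B3LYP-D3(BJ)/def2-SVP in the gas phase. The refined energy on the same geometries yields a barrier in electronic energy above the separated molecules at ωB97M-V/def2-TZVP//B3LYP-D3(BJ)/def2-SVP in the gas phase that comes to 6.8 kcal/mol. On that figure, the blind forecast of 20.0 kcal/mol for the barrier in electronic energy above the separated molecules at ωB97M-V/def2-TZVP//B3LYP-D3(BJ)/def2-SVP in the gas phase came out 13.2 kcal/mol too high.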